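What can be read off the drawing alone? The reactant `C[C:8]1(C)[N:2]=[N:7][N:4]=[C:5]1N` is a ring of five atoms. C8 carries two methyl groups and is joined to N2 on one side and to C5 on the other. C5 bears an amino group and is drawn with a double bond to N4. N7 sits between N2 and N4. The product `C[C:8](C)=[C:5](N)[N:4]=[N+:7]=[N-:2]` is an open chain in which the three nitrogen atoms hang on C5 as an azide group.

Which bonds have to change? C8-N2 breaks, and it is the only bond that does. C8-C5 rises to a double bond. C5-N4 drops to a single bond. The rest is a redistribution within the nitrogen chain.

What would one say with the structures alone in hand? The forecaster reasoned that the electrons of the breaking bond would move onto N2 while the double bond shifted along the carbon side. It thought that the lone pair of the amino group would support negative charge gathering on the nitrogen chain. It reasoned that the two methyl groups would support positive character at C8. The forecaster argued that a sigma bond had to be given up and the pi electrons rearranged over several atoms, so it expected a climb neither easy nor prohibitive. It expected the energies of the two ends to lie close, which should put the transition state near the middle of the path. The forecaster pictured a cyclic, synchronous electron flow, so the path should need a single stage through one saddle.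

Before any number can be weighed, its meaning has to be fixed. On the energies: what follows is electronic energy at B3LYP-D3(BJ)/def2-SVP in the gas phase wherever nothing else is named, with each barrier counted from the minimum at the reactant end of the path. On the electronic descriptors, the bond orders are of Wiberg's kind, in the IAO basis and the charges are IAO charges.

Where does C8-N2 stand at the start of the stretch, and what has been paid there? In the calculation, 2% into the stretch of the path in which the bonds change, the electronic energy at B3LYP-D3(BJ)/def2-SVP in the gas phase stands at 13.9 kcal/mol above the minimum at the reactant end of the path; C8-N2 is 1.57 Å long (bond order 0.92).

The next thing to look at is the same bond at the top of the profile. There, 72% into that stretch the energy stands at 40.0 kcal/mol; C8-N2 is 2.41 Å long (bond order 0.32). That point is the saddle itself, where the reacting atoms form a ring of five atoms.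

How high is the top, then? The path reaches a 40.0 kcal/mol barrier in electronic energy above the minimum at the reactant end of the path at B3LYP-D3(BJ)/def2-SVP in the gas phase. A single-point energy on the same geometries yields a 50.5 kcal/mol barrier in electronic energy above the minimum at the reactant end of the path at ωB97M-V/def2-TZVP//B3LYP-D3(BJ)/def2-SVP in the gas phase.

What became of the forecast? On the height: the blind forecast of 28.0 kcal/mol for the barrier in electronic energy above the minimum at the reactant end of the path at B3LYP-D3(BJ)/def2-SVP in the gas phase lies 12.0 kcal/mol under the calculated value. As for the place of the saddle, the blind forecast that the transition state would be central does not hold: judged by how far the bond changes have come, the transition state is late. The forecast that the path would run in one stage holds: the path has a single stage.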